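`CC(=O)C(C)(C)[c:9]1[n:2][s:7][c:1](=O)[o:6]1>>CC(=O)C(C)(C)[C:9]#[N+:2][S-:7].O=[C:1]=[O:6]`

`CCOC(=O)C(C)(C)[c:9]1[n:2][s:7][c:1](=O)[o:6]1>>CCOC(=O)C(C)(C)[C:9]#[N+:2][S-:7].O=[C:1]=[O:6]`

The two reactions drawn here belong to one class: read from left to right, each is a loss of carbon dioxide from a 1,3,4-oxathiazol-2-one to a nitrile sulfide.

What stays the same in both reactions is the ring and what happens to it. The acetyl member and the ethoxycarbonyl member each start from a five-membered heterocycle with a ring carbonyl group. Its atoms run C9, N2, S7, C1, O6 and back to C9; the carbonyl oxygen stands on C1, and the substituent stands on C9. In each member, two ring bonds break: C9-O6 and S7-C1. No bond forms between atoms that were apart. C1-O6 rises to a double bond, and the C9-N2 link of the ring appears as a triple bond in the product. The substituent on C9 begins in both members with a quaternary carbon bearing two methyl groups. That carbon also bears the one group that differs: an acetyl group in the acetyl member, an ethoxycarbonyl group in the ethoxycarbonyl member. The changed group sits on the carbon next to C9, one atom removed from that reacting atom, and has no bond on the drawn list of changes. Each reaction gives two products: carbon dioxide, made of C1, O6 and the carbonyl oxygen, and a nitrile sulfide in which the substituent stays on C9, with N2 formally positive and S7 formally negative.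

The numbers compared are electronic energies in the gas phase; the geometries come from B3LYP-D3(BJ)/def2-SVP for both levels; at 1.0 kcal/mol or less a gap counts as too close to call; both members' barriers are counted from the reactant at its lowest located minimum.

The acetyl member comes to a barrier of 32.4 kcal/mol at B3LYP/def2-SVP, the ethoxycarbonyl member to one of 33.6 kcal/mol; the gap is 1.2 kcal/mol, and the lower barrier is the acetyl member's.

The acetyl member's barrier stands at 32.1 kcal/mol and the ethoxycarbonyl member's at 32.6 kcal/mol at B3LYP-D3(BJ)/def2-SVP; with 0.5 kcal/mol between the two, the barriers are too close to call.

The change from B3LYP/def2-SVP to B3LYP-D3(BJ)/def2-SVP moves the acetyl member's barrier by -0.3 kcal/mol and the ethoxycarbonyl member's by -1.0 kcal/mol; the ethoxycarbonyl member's barrier less the acetyl member's makes a gap of +1.2 kcal/mol before the change and of +0.5 kcal/mol after, a move of 0.7 kcal/mol.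

Over 189 counted pairs, made of 157 reactions of this class, 0.2 kcal/mol is the median size of a barrier's move and 0.1 kcal/mol that of a gap's; eight of ten gaps move by 0.3 kcal/mol or less; counted over the 73 pairs whose gap is called at B3LYP/def2-SVP: the same order at B3LYP-D3(BJ)/def2-SVP in 62, the other order in none, too close to call in 11; this pair is one of those counted.

When a further pair of the class is taken up, the estimate of the gap at B3LYP-D3(BJ)/def2-SVP is the gap at B3LYP/def2-SVP, to within 0.3 kcal/mol in eight cases of ten; the barriers themselves move at least twice as far: 0.2 kcal/mol in the median against 0.1 kcal/mol; how true either level is lies outside these numbers.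

With 0.7 kcal/mol, the move of this pair's gap lies beyond the allowance of 0.3 kcal/mol; the order of the two is called at B3LYP/def2-SVP and too close to call at B3LYP-D3(BJ)/def2-SVP.

How often such an estimate holds was counted on some computed cases of the class; for further cases it may hold less often.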